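I start where the forecaster started. On seeing the two structures, the forecaster pictured a group transfer running around a closed loop of reacting atoms. I write the reaction down so that the labels are fixed: `O=C[N:2]=[CH2:1].C[CH2:8][CH2:7][OH:9]>>[O:9]=[CH2:7].C[CH2:8][CH2:1][NH:2]C=O`. To name the molecules, partner A is `C[CH2:8][CH2:7][OH:9]`, which bears H9, C7, C8 and O9, and partner B is `[CH2:1]=[N:2]C=O`, which bears C1 and N2.

I read the changes off the drawing. O9-H9 breaks. H9-N2 forms. C7-C8 breaks. C8-C1 forms. The carbon-oxygen bond C7-O9 rises to a double bond, and C1-N2 drops to a single bond. The reacting atoms form a ring of six atoms at the saddle point. That much is given. Now the reasoning.

The forecaster reasoned that the formyl group on the nitrogen would pull electron density out of the imine double bond. It reasoned that the imine carbon should then accept the incoming carbon readily. The nitrogen was thought to be a fair place for the hydrogen to land, since the product would be a stabilised amide. The forecaster judged that the methyl group next to the migrating carbon would give that carbon only slight support.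

Then the cost. The forecaster argued that a carbon-carbon single bond has to be cut here, where a classical ene step would cut a carbon-hydrogen bond. It expected the climb to stand above that of ordinary ene reactions for that reason. It also expected the reactive imine and the two stable products to take something off that climb.

Then the geometry. The forecaster assumed an overall release of energy that would not be large, so it expected bond breaking and bond making to be in balance at the saddle point. The breaking carbon-carbon bond should be clearly stretched. The forming carbon-carbon bond should still be long, and the forecaster guessed it would be the longer of the two. On the position along the path, the forecaster concluded that the saddle point should be central.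

That is the forecast. I move on to the calculation and take the geometry as my next stop. I look at the breaking carbon-carbon bond. The optimised structure has a C7-C8 distance of 2.08 Å at the transition state. On this length, the forecast of 2.10 Å for C7-C8 is 0.02 Å longer than the calculated value and counts as a hit. Next, the forming carbon-carbon bond. Here I find a C8-C1 distance of 2.38 Å. The forecast of 2.20 Å for C8-C1 is 0.18 Å shorter than the calculated value.

The hydrogen comes next. It sits between its two partners with an O9-H9 distance of 1.32 Å and an H9-N2 distance of 1.19 Å.

How far has each bond come? I need a convention for that: by bond order is meant the Wiberg bond order in the IAO basis, by charge the IAO charge, at B3LYP-D3(BJ)/def2-SVP. For the two carbon-carbon bonds, C7-C8 has covered 51% of the way to its product bond order at the transition state, and C8-C1 has covered 32% of the way to its product bond order. For the hydrogen transfer, O9-H9 has covered 63% of the way to its product bond order, and H9-N2 has covered 61% of the way to its product bond order. Over the whole set, the four forming and breaking bonds have made 52% of their change in bond order on average. As to where the saddle point lies, the blind forecast that the transition state would be central holds: the transition state is central.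

One question is left: how high is it? A word on the bookkeeping: energies are given in electronic energy at ωB97M-V/def2-TZVP//B3LYP-D3(BJ)/def2-SVP in the gas phase, unless something else is named, and a barrier is counted from the separated molecules. The reaction as a whole comes with a -17.4 kcal/mol reaction energy in electronic energy between the separate, relaxed molecules of the two sides at ωB97M-V/def2-TZVP//B3LYP-D3(BJ)/def2-SVP in the gas phase. The calculation finds a barrier in electronic energy above the separated molecules at ωB97M-V/def2-TZVP//B3LYP-D3(BJ)/def2-SVP in the gas phase that comes to 65.4 kcal/mol. For the height of the climb, the blind forecast of 43.0 kcal/mol for the barrier in electronic energy above the separated molecules at ωB97M-V/def2-TZVP//B3LYP-D3(BJ)/def2-SVP in the gas phase lies 22.4 kcal/mol under the calculated value.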